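On the reacting atoms of `C[C:5](=[S:9])[O:3][c:8]1ccccc1-c1cccc(Cl)c1>>C[C:5]([S:9][c:8]1ccccc1-c1cccc(Cl)c1)=[O:3]` sit a thiocarbonyl carbon with its methyl group and a ring carbon of a chlorinated biaryl. The step drawn here, read from left to right, is a 1,3 shift of an aryl group from oxygen to sulfur in O-aryl thiono compounds. The reactant is built around C5, which carries a methyl group, a double bond to S9 and a single bond to O3. O3 is the bridge in this molecule: it joins C5 to C8, a carbon of a benzene ring. C8 bears no hydrogen; its neighbours are O3 and two ring carbons. One of these ring carbons, ortho to C8, carries a second benzene ring by a single bond between the rings. That second ring has one chlorine atom, meta to the bond that links the two rings. Both rings are six-membered, and no atom carries a formal charge in either structure. S9 is terminal in the reactant, bound to C5 alone. Reactant and product are isomers, with the same atoms joined in a different order. C8-S9 forms and C8-O3 breaks. O3-C5 rises to a double bond, and C5-S9 drops to a single bond. What is new in the product, `C[C:5]([S:9][c:8]1ccccc1-c1cccc(Cl)c1)=[O:3]`, is a sulfur bridge: S9 now joins C5 to C8, and O3 is the terminal atom on C5, which has become a carbonyl carbon. In this class one molecule passes through the saddle point; level, geometries and harmonic frequencies: B3LYP-D3(BJ)/def2-SVP; an ideal gas, 298.15 K, 1 atm; barriers count from the reactant at its lowest located minimum. From electronic to Gibbs free energy a barrier adds three changes: zero-point energy, thermal enthalpy, and entropy times minus the temperature. This step's correction, -1.4 kcal/mol, is the barrier in free energy, 40.4 kcal/mol, less the electronic barrier, 41.8 kcal/mol. Counted over 253 of the class's steps, the correction has a median of -1.1 kcal/mol; the middle four fifths reach from -1.8 kcal/mol to -0.4 kcal/mol; the step told here lies inside that range. An estimate for a further step of the class: its electronic barrier with 1.1 kcal/mol taken off, give or take 0.7 kcal/mol; at least four counted steps in five bear that out. 41.8 kcal/mol less 1.1 kcal/mol leaves 40.7 kcal/mol; computed: 40.4 kcal/mol; the gap, 0.3 kcal/mol, lies inside the margin.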